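I read a drawing like this one group by group: `C[Se@:5](=[O:9])[C:6](C)(C)[CH2:8]CC1CC1>>C[Se:5][OH:9].C[C:6](C)=[CH:8]CC1CC1`. The step drawn here, read from left to right, is a selenoxide syn elimination. The starting material `C[Se@:5](=[O:9])[C:6](C)(C)[CH2:8]CC1CC1` has Se5 carrying a methyl group, a double bond to O9, and C6. C6 is the carbon on selenium, and it bears two methyl groups besides. Next door stands C8, a methylene carbon, and H8 is one of its two hydrogens. From C8 the chain runs through one further methylene to a cyclopropyl group. O9 takes up H8: H8-O9 forms, and H8-C8 breaks as H8 passes from carbon to oxygen. C6-Se5 breaks. C8-C6 rises to a double bond. Two molecules come out of the step. One is `C[Se:5][OH:9]`, in which Se5 holds its methyl group and a single bond to O9, and O9 bears the former H8. The other is the alkene `C[C:6](C)=[CH:8]CC1CC1`, with both methyl groups at the C6 end of its double bond. As its zero a barrier has the reactant at its lowest located minimum; all barriers rest on electronic energies from B3LYP-D3(BJ)/def2-SVP; nothing was optimised in a solvent model: the gas-phase geometries are kept, and the energy in such a model is computed on them as they are. The barrier of this step is 15.8 kcal/mol in the gas phase, 17.1 kcal/mol in a conductor-like polarizable continuum model of toluene; that makes a shift of +1.3 kcal/mol. In the class as counted, 134 steps, the median of the shifts is +1.1 kcal/mol, and +0.4 kcal/mol to +1.5 kcal/mol is the span of eight in ten; this step is one of the counted; it lies within that span. Where a further step of this class comes in, the barrier in the gas phase plus 1.1 kcal/mol serves as the estimate of the one in the conductor-like model of toluene, plus or minus 0.7 kcal/mol, the farthest that the span runs from its median; no error of a continuum model is in that margin, only the spread of the shift; with 0.7 kcal/mol of margin on 1.1 kcal/mol, eight cases of ten share the sign of the shift, while its size runs from +0.4 kcal/mol to +1.5 kcal/mol. With this step's own numbers the rule reads 15.8 kcal/mol plus 1.1 kcal/mol, or 16.9 kcal/mol; computed in the conductor-like model of toluene, the barrier is 17.1 kcal/mol, so that 0.2 kcal/mol lies between the two, inside the margin; the barrier in the gas phase, left as it is, lies 1.3 kcal/mol from the value computed in the conductor-like model of toluene. This step's gas-phase barrier is better taken from ωB97M-V/def2-TZVP, which on the same geometries gives 24.4 kcal/mol.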